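Look at the board with me, and start with what sits on the reacting atoms. The diene is `Br[C:4]([CH:2]=[CH2:3])=[CH2:7]`. A bromine sits on its inner carbon C4. One methylene end, C7, is bonded directly to C4, and the other, C3, hangs on C2. The imine is `C/[N:1]=[CH:9]/c1cccc(F)c1`, with a methyl group on N1 and a fluorophenyl ring on C9.

What can these two partners do? The C9-N1 double bond can add across the two ends of the diene, and it can lie either way round. In the meta orientation, drawn as `Br[C:4]([CH:2]=[CH2:3])=[CH2:7].C/[N:1]=[CH:9]/c1cccc(F)c1>>C[N:1]1[CH2:3][CH:2]=[C:4](Br)[CH2:7][C@H:9]1c1cccc(F)c1`, C7-C9 and C3-N1 form. In the para orientation, drawn as `Br[C:4]([CH:2]=[CH2:3])=[CH2:7].C/[N:1]=[CH:9]/c1cccc(F)c1>>C[N:1]1[CH2:7][C:4](Br)=[CH:2][CH2:3][C@H:9]1c1cccc(F)c1`, C3-C9 and C7-N1 form. Either way C9-N1, C2-C3 and C4-C7 drop to single bonds and C2-C4 rises to a double bond, and the product ring has six atoms. Each orientation comes as an endo and an exo path with the same bonds, and that gives you four names: endo meta, exo para, exo meta and endo para.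

What might you expect from the structures alone? The forecaster reasoned that C9 would be the electrophilic end of the imine. It thought that the nitrogen would pull density away from C9 and that the aryl ring would support positive character there. The forecaster reasoned that the bromine would donate weakly into the diene and make C7 the most nucleophilic terminus. The forecaster expected that C7-C9 would be the best electronic match and that meta would lie below para. The para paths should ask the less enriched C3 to attack C9. The forecaster thought that an endo aryl ring would gain a stabilising contact with the diene and that an exo one would lose it. Endo should then lie below exo within each orientation.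

The level is ωB97M-V/def2-TZVP//B3LYP-D3(BJ)/def2-SVP in the gas phase, the energies are given in electronic energy and a barrier is counted from the separated molecules, unless something else is named. The blind forecast that the barriers would rise in the order the endo meta path, the endo para path, the exo meta path and the exo para path does not hold: in rising order of the barrier in electronic energy above the separated molecules at ωB97M-V/def2-TZVP//B3LYP-D3(BJ)/def2-SVP in the gas phase: the exo meta path, 20.7 kcal/mol, and the exo para path, 21.7 kcal/mol, about the same; the endo meta path, 22.9 kcal/mol; the endo para path, 25.6 kcal/mol.

What do the four saddle points look like? The bond orders are of Wiberg's kind, in the IAO basis, at B3LYP-D3(BJ)/def2-SVP. Take the endo meta path. Its transition state shows 2.60 Å for C7-C9 and 1.83 Å for C3-N1 at the transition state of the endo meta path. C7-C9 stands at 20% of its change in bond order, and C3-N1 stands at 57% of its change in bond order. At the transition state of the endo meta path, C7-C9 is less advanced than C3-N1.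

Now turn to the exo para path, which makes the other pair of bonds. Its optimised structure has 2.76 Å for C3-C9 and 1.84 Å for C7-N1 at the transition state of the exo para path. C3-C9 stands at 17% of its change in bond order, and C7-N1 stands at 55% of its change in bond order. At the transition state of the exo para path, C7-N1 is further along than C3-C9.

The exo meta path makes the meta pair again, and its saddle point has 2.70 Å for C7-C9 and 1.85 Å for C3-N1 at the transition state of the exo meta path. C7-C9 stands at 18% of its change in bond order, and C3-N1 stands at 53% of its change in bond order. At the transition state of the exo meta path, C3-N1 is further along than C7-C9.

And the endo para path? Its transition state has 2.50 Å for C3-C9 and 1.86 Å for C7-N1 at the transition state of the endo para path. C3-C9 stands at 24% of its change in bond order, and C7-N1 stands at 55% of its change in bond order. C7-N1 is further along than C3-C9 at the transition state of the endo para path.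

Where on the path do these structures stand? The transition state is early in all four paths.

Now set the two exo barriers side by side. The barrier in electronic energy above the separated molecules at ωB97M-V/def2-TZVP//B3LYP-D3(BJ)/def2-SVP in the gas phase of the exo meta path and that of the exo para path lie 1.0 kcal/mol apart, which counts as about the same. The exo meta path and the exo para path lie too close to name a winner.

Where do the endo paths stand against the exo meta path? The barrier in electronic energy above the separated molecules at ωB97M-V/def2-TZVP//B3LYP-D3(BJ)/def2-SVP in the gas phase of the endo meta path lies 2.2 kcal/mol above that of the exo meta path. For the other endo path, the barrier in electronic energy above the separated molecules at ωB97M-V/def2-TZVP//B3LYP-D3(BJ)/def2-SVP in the gas phase of the endo para path lies 4.9 kcal/mol above that of the exo meta path. The series as a whole shows a range of 4.9 kcal/mol between the lowest and the highest value of the barrier in electronic energy above the separated molecules at ωB97M-V/def2-TZVP//B3LYP-D3(BJ)/def2-SVP in the gas phase in the series.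

What about the products? In rising order of the reaction energy in electronic energy between the separate, relaxed molecules of the two sides at ωB97M-V/def2-TZVP//B3LYP-D3(BJ)/def2-SVP in the gas phase: the endo meta path, -33.7 kcal/mol, and the exo meta path, -33.7 kcal/mol, and the endo para path, -33.3 kcal/mol, and the exo para path, -33.3 kcal/mol, about the same.

The same four structures carry a second set of barriers for you to compare. The endo meta path has a barrier of 15.8 kcal/mol in electronic energy above the separated molecules at B3LYP-D3(BJ)/def2-SVP in the gas phase on the endo meta path. The exo para path comes to a barrier of 14.2 kcal/mol in electronic energy above the separated molecules at B3LYP-D3(BJ)/def2-SVP in the gas phase on the exo para path. The exo meta path shows a barrier of 14.0 kcal/mol in electronic energy above the separated molecules at B3LYP-D3(BJ)/def2-SVP in the gas phase on the exo meta path. The endo para path has a barrier of 18.7 kcal/mol in electronic energy above the separated molecules at B3LYP-D3(BJ)/def2-SVP in the gas phase on the endo para path.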